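At the reactant end of the path, before any bond has started to change, two molecules stand as drawn: the amine borane `[BH3-:8][NH3+:4]` and the aldehyde `C[C@@H](C(F)(F)F)[CH:7]=[O:3]`. The step as a whole reads `[BH3-:8][NH3+:4].C[C@@H](C(F)(F)F)[CH:7]=[O:3]>>[BH2:8][NH2:4].C[C@@H](C(F)(F)F)[CH2:7][OH:3]`. The step drawn here, read from left to right, is a transfer of two hydrogens from an amine borane to a carbonyl group. In the amine borane, B8 and N4 are joined directly, and each carries three hydrogens. B8 has the formal negative charge and N4 the formal positive charge. Of the three hydrogens on B8, one is named H8; of the three on N4, one is named H4. These two named hydrogens are the ones that move, and the other two on each atom stay in place. In the aldehyde, the carbonyl carbon C7 carries one hydrogen, a double bond to O3 and a single bond to the neighbouring carbon. That neighbouring carbon is a stereocentre, and its three further substituents are a methyl group, a trifluoromethyl group and a hydrogen. O3 is bonded to C7 alone. Now the changes can be read from the two sides of the drawing. H8 passes from boron to carbon: B8-H8 breaks and H8-C7 forms. H4 passes from nitrogen to oxygen: H4-N4 breaks and H4-O3 forms. Two bonds thus form and two break, all in the same step. With the former H8 on C7 and the former H4 on O3, C7-O3 drops to a single bond, and C7 then carries two hydrogens. On the side of the amine borane, the product is `[BH2:8][NH2:4]`, in which B8 and N4 remain joined, each carries two hydrogens, and neither has a formal charge as drawn. The alcohol `C[C@H]([CH2:7][OH:3])C(F)(F)F` is the other product, with the stereocentre drawn as in the aldehyde and its methyl and trifluoromethyl groups in place. Energies are electronic, at B3LYP-D3(BJ)/def2-SVP in the gas phase, counted from the complex of the two partners; how far a bond has come means the share made of its change in Wiberg bond order between the path's two ends. 8.2 kcal/mol is the barrier, -18.1 kcal/mol the reaction energy. At the saddle point H4-O3 measures 1.40 Å (bond order 0.26), H8-C7 measures 1.43 Å (bond order 0.39), H4-N4 measures 1.13 Å (bond order 0.63) and B8-H8 measures 1.35 Å (bond order 0.55). The 235 steps of its class, computed alike, have a median of 38% for how far the four forming and breaking bonds have come at the saddle point, and eight of ten lie between 34% and 40%; here it is 34% on the mean: this step lies at the lower edge of that span, within a point of its end. Cut in two at their median reaction energy, -17.5 kcal/mol, these steps part so: the more downhill half has its saddle points at a median of 36%, the other half at 39%: in this class the bonds have come less far at the saddle points of the more downhill steps; this step is of the more downhill half. Over 167 classes computed alike the classes' saddle points lie at a median of 26% in the most downhill third of the classes, by their median reaction energies (-107.9 kcal/mol to -35.0 kcal/mol), of 39% in the middle third and of 51% in the third at the uphill end (-7.8 kcal/mol to +38.4 kcal/mol); this step's class, at -17.5 kcal/mol, stands in the middle third; for related steps textbooks know this direction, the more downhill the earlier the saddle point, as the Hammond postulate. A next step of this step's class has 4 points to allow for around the class's median: eight of ten or more of its steps keep within that; less far the more downhill that next step is.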